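`CN(C)C(=O)[C@@:6]1([N+:3](=[O:9])[O-:4])CCCC[CH2:7]1`

I start with what is drawn. C6 is a ring carbon and it carries two groups: the dimethylamide group, through its carbonyl carbon, and the nitro group, through N3. C6 holds no hydrogen. Its neighbour in the ring is C7, a methylene carbon, and C7 holds H7. The nitro group has two oxygens: O4 carries the formal minus charge and O9 carries the double bond to N3. N3 bears the formal plus charge. The amide nitrogen carries two methyl groups. The ring has six carbons, and four of them are methylene groups with nothing drawn happening to them.

Here is the step: `CN(C)C(=O)[C@@:6]1([N+:3](=[O:9])[O-:4])CCCC[CH2:7]1>>CN(C)C(=O)[C:6]1=[CH:7]CCCC1.[N:3](=[O:9])[OH:4]`.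

As drawn, from left to right, this step is a five-centre loss of nitrous acid from a nitroalkane.

Now I count the drawn changes. H7-O4 forms. H7-C7 breaks. C6-N3 breaks. That makes one bond formed and two broken. C7-C6 rises to a double bond. C7 keeps its other hydrogen, and the dimethylamide group stays on C6. The atoms in play are H7, C7, C6, N3 and O4: five of them. The fragment that leaves holds N3, O4, O9 and H7.

That settles the drawing. The rest needs a calculation, and I fix its terms now: here the level is B3LYP-D3(BJ)/def2-SVP in the gas phase, energies are told in electronic energy and a barrier is measured from the minimum at the reactant end of the path, save where something else is named. Also, by bond order is meant the Wiberg bond order in the IAO basis.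

I watch H7-O4, H7-C7 and C6-N3 along the path. At 5% of the stretch of the path in which the bonds change, the electronic energy at B3LYP-D3(BJ)/def2-SVP in the gas phase is 8.6 kcal/mol above the minimum at the reactant end of the path, with H7-O4 at 2.03 Å (bond order 0.03), H7-C7 at 1.10 Å (0.90), C6-N3 at 1.78 Å (0.69).

How high is the barrier? The calculation gives a barrier that comes to 38.6 kcal/mol above the minimum at the reactant end of the path, in electronic energy at B3LYP-D3(BJ)/def2-SVP in the gas phase. Beside it stands a barrier that comes to 42.4 kcal/mol above the minimum at the reactant end of the path, in electronic energy at ωB97M-V/def2-TZVP//B3LYP-D3(BJ)/def2-SVP in the gas phase.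

Where does the transition state lie? The transition state is reached at 81% of the stretch of the path in which the bonds change.

How far have the bond changes come there? Judged by how far the bond changes have come at the transition state, 63% on average (under 40% early, over 60% late), the transition state is late; the per cent of the stretch says where it lies on the way, which is another measure.

Now I read H7-O4, H7-C7 and C6-N3 at the saddle point. At 81% of the stretch of the path in which the bonds change, the electronic energy at B3LYP-D3(BJ)/def2-SVP in the gas phase is 38.6 kcal/mol above the minimum at the reactant end of the path, with H7-O4 at 1.25 Å (bond order 0.43), H7-C7 at 1.39 Å (0.40), C6-N3 at 2.21 Å (0.24).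

At 81% of that stretch the path is not yet at its end: the energy there lies 42.9 kcal/mol above the minimum at the product end of the path. The step has a reaction energy that comes to -4.3 kcal/mol between the minima at the two ends of the path, in electronic energy at B3LYP-D3(BJ)/def2-SVP in the gas phase.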